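Read from the drawn structures, the reactant `N/[C:4]([C:8](=O)[CH2:5]N)=[CH:1]/O` carries an amino group on C4 and a hydroxyl group on C1, the two atoms of its carbon-carbon double bond. C4 is also joined to the carbonyl carbon C8, and C8 in turn holds the methylene carbon C5, which bears a second amino group. In the product `N[C:4](=[C:8]=O)[CH:1](O)[CH2:5]N` the aminomethyl group stands on C1 and C8 has become the central carbon of a ketene unit.

The bonds that must change can be named from this alone. C5-C8 breaks and C5-C1 forms, so the aminomethyl group passes from the carbonyl carbon to the carbon that bears the hydroxyl group. C8-C4 rises to a double bond, and C4-C1 drops to a single bond. At the saddle point the reacting atoms C5, C8, C4 and C1 form a ring of four atoms.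

The saddle point and the minima on both sides were optimised at B3LYP-D3(BJ)/def2-SVP; every other level enters as a single point on those geometries. How high is the barrier of this migration, and how does the number differ between the levels applied to it? One convention is needed before any value: unless something else is named, an energy here is an electronic energy at B3LYP-D3(BJ)/def2-SVP in the gas phase, and a barrier is counted from the minimum at the reactant end of the path.

The shifts are taken in turn, starting from the geometry's own level. For this saddle point, going from B3LYP-D3(BJ)/def2-SVP to B3LYP/def2-SVP//B3LYP-D3(BJ)/def2-SVP, in electronic energy in the gas phase, moves the barrier, counted from the minimum at the reactant end of the path, by 0.5 kcal/mol, which counts as about the same. For the other level, going from B3LYP-D3(BJ)/def2-SVP to M06-2X/def2-TZVP//B3LYP-D3(BJ)/def2-SVP, in electronic energy in the gas phase, raises the barrier, counted from the minimum at the reactant end of the path, by 2.6 kcal/mol.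

As for the values themselves, the barrier in electronic energy above the minimum at the reactant end of the path in the gas phase, always with the saddle point and the minima on both sides as optimised at B3LYP-D3(BJ)/def2-SVP, comes to 78.6 kcal/mol at B3LYP-D3(BJ)/def2-SVP, 79.1 kcal/mol at B3LYP/def2-SVP and 81.2 kcal/mol at M06-2X/def2-TZVP.

The reaction energies are treated separately. The calculation yields a 23.6 kcal/mol reaction energy in electronic energy between the minima at the two ends of the path at B3LYP-D3(BJ)/def2-SVP in the gas phase. Next stands a 23.5 kcal/mol reaction energy in electronic energy between the minima at the two ends of the path at B3LYP/def2-SVP//B3LYP-D3(BJ)/def2-SVP in the gas phase. The remaining single point returns a 17.6 kcal/mol reaction energy in electronic energy between the minima at the two ends of the path at M06-2X/def2-TZVP//B3LYP-D3(BJ)/def2-SVP in the gas phase.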